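`CS(=O)(=O)[N:9]=[N+:4]=[N-:2].Brc1ccc([C:1]#[CH:5])cc1`

What has to happen to the bonds between N9, N4, N2, C1 and C5 in the step `CS(=O)(=O)[N:9]=[N+:4]=[N-:2].Brc1ccc([C:1]#[CH:5])cc1>>CS(=O)(=O)[n:9]1[n:4][n:2][cH:5][c:1]1-c1ccc(Br)cc1`? The step drawn here, read from left to right, is a 1,3-dipolar cycloaddition of an azide to an alkyne.

Two bonds have to be made, N9-C1 and N2-C5, and none of the drawn bonds breaks. N9-N4, N4-N2 and C1-C5 stay in place, each going down in order.

The first molecule is methanesulfonyl azide. Its chain of three nitrogens starts at N9, which is bonded to the sulfur of the methanesulfonyl group. The chain runs through N4, which carries the formal plus charge, to N2, which carries the formal minus charge and has no other neighbour. N9-N4 and N4-N2 are both drawn as double bonds.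

The second molecule is a terminal alkyne with an aryl group. C1 bears a phenyl ring with a bromine para to the alkyne, C5 bears one hydrogen, and C1-C5 is drawn as a triple bond. The bromine and the two sulfonyl oxygens stand outside every bond change.

The pairing as drawn joins the nitrogen bearing the sulfonyl group to the alkyne carbon bearing the aryl ring, and the end nitrogen to the carbon bearing the hydrogen. The product is a triazole, a ring of five atoms with three nitrogens and two carbons, closed by the two new bonds. In this ring N4 and N2 bear no substituent, and the formal charges of the azide are gone.

Geometries from B3LYP-D3(BJ)/def2-SVP; on them electronic energies in the gas phase, barriers from the separated molecules. This step's barrier reads 12.3 kcal/mol at B3LYP-D3(BJ)/def2-SVP and 16.9 kcal/mol at B3LYP-D3(BJ)/def2-TZVP, a move by +4.6 kcal/mol. Among the 131 steps of its class computed alike the median move is +3.6 kcal/mol; between +3.0 kcal/mol and +4.9 kcal/mol lie eight of ten: this step lies inside that span. For a next step of this class computed alike: add the class's median to the barrier at B3LYP-D3(BJ)/def2-SVP and allow for 1.3 kcal/mol: in eight of ten or more of these steps the sum lay that near the barrier at B3LYP-D3(BJ)/def2-TZVP. This step's own sum, 15.9 kcal/mol, misses its barrier at B3LYP-D3(BJ)/def2-TZVP by 1.0 kcal/mol: within the allowance; without the median added the miss is 4.6 kcal/mol; this step is itself among the 131 steps counted.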